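`c1ccc([N+:5](=[CH2:3])[O-:9])cc1.O=C1NC(=O)[CH:7]=[CH:1]1`

Two bonds have to be made in this reaction, C3-C1 and O9-C7: `c1ccc([N+:5](=[CH2:3])[O-:9])cc1.O=C1NC(=O)[CH:7]=[CH:1]1>>O=C1NC(=O)[C@@H:7]2[O:9][N:5](c3ccccc3)[CH2:3][C@H:1]12`. The step drawn here, read from left to right, is a 1,3-dipolar cycloaddition of a nitrone to an alkene.

Start with the left side. C3 is a methylene end, carrying two hydrogens and joined by a double bond to N5. N5 also carries the phenyl ring and O9, and the drawing puts a formal plus on N5 and a formal minus on O9. In the other molecule, C1 and C7 are the two carbons of the double bond, each with one hydrogen. They sit in a five-membered ring that also holds a nitrogen and two carbonyl groups, with one carbonyl carbon next to C1 and the other next to C7.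

Now the right side. C3 is tied to C1 and O9 is tied to C7, so a new ring closes, made of the five atoms C3, N5, O9, C7 and C1. It shares its edge between C1 and C7 with the old ring. C3-N5 drops to a single bond, and C1-C7 drops to a single bond too. N5 stays joined to O9 and to the phenyl ring, and no formal charge remains in the drawing. C1 and C7 are drawn as stereocentres. The transition state on this path is endo: the rest of the alkene's ring, the ring that holds C1 and C7, points to the side of N5.

Two conventions are needed for the path. Bond orders are Wiberg bond orders in the IAO basis. Unless the sentence names something else, read every energy as electronic energy at B3LYP-D3(BJ)/def2-SVP in the gas phase and every barrier as measured from the complex of the two partners.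

The atoms to watch are C3 with C1 and O9 with C7. The point at 26% of the stretch of the path in which the bonds change has an electronic energy at B3LYP-D3(BJ)/def2-SVP in the gas phase of 4.8 kcal/mol above the complex of the two partners, with 2.34 Å for C3-C1 (bond order 0.21), 2.31 Å for O9-C7 (0.18).

Where does the transition state lie? The transition state comes at 42% of the stretch of the path in which the bonds change.

How high is the barrier? The calculation gives a barrier that comes to 6.4 kcal/mol above the complex of the two partners, in electronic energy at B3LYP-D3(BJ)/def2-SVP in the gas phase. Beside it stands a barrier that comes to 10.0 kcal/mol above the complex of the two partners, in electronic energy at ωB97M-V/def2-TZVP//B3LYP-D3(BJ)/def2-SVP in the gas phase.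

How far have the two new bonds come at the transition state? At the transition state the two forming bonds stand, on average, at 34% of their change in bond order; under 40% counts as early and over 60% as late, so it is early; the per cent of the stretch measures something else, the place on the way. The path has a single stage.

Beyond the transition state, the same atoms are the ones to read. The point at 99% of the stretch of the path in which the bonds change has an electronic energy at B3LYP-D3(BJ)/def2-SVP in the gas phase of 23.1 kcal/mol below the complex of the two partners, with 1.57 Å for C3-C1 (bond order 0.94), 1.57 Å for O9-C7 (0.86).

The point at 99% of that stretch is not the path's end: its energy stands 4.7 kcal/mol above the minimum at the product end of the path. The step comes with a reaction energy of -27.8 kcal/mol between the minima at the two ends of the path, in electronic energy at B3LYP-D3(BJ)/def2-SVP in the gas phase.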